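`Cl[C:2]([CH:3]=[C:9]=[O:5])=[O:1].C[C:10](CC(F)(F)F)=[O:7]>>C[C@@:10]1(CC(F)(F)F)[O:1][C:2](Cl)=[CH:3][C:9](=[O:5])[O:7]1`

`C[C:2](=[O:1])[CH:3]=[C:9]=[O:5].C[C:10](CC(F)(F)F)=[O:7]>>C[C:2]1=[CH:3][C:9](=[O:5])[O:7][C@:10](C)(CC(F)(F)F)[O:1]1`

Taken from left to right as drawn, the one reaction is a [4+2] cycloaddition of an alpha-oxoketene with a carbonyl compound to a 1,3-dioxin-4-one and so is the other.

The single change between the two reactions is the group on C2: a chlorine atom in the chloro member, a methyl group in the methyl member. On the left-hand side of each stand two molecules. One is the alpha-oxoketene, in which C2 carries the changed group, a double bond to O1 and a single bond to C3, while C3 is doubly bonded to C9 and C9 is doubly bonded to O5. The other is a ketone, its carbonyl carbon C10 doubly bonded to O7 and bearing a methyl group and a trifluoroethyl group. On the right-hand side of each stands one molecule with a six-membered ring. Its ring atoms run O1, C2, C3, C9, O7, C10. The right-hand side has two bonds that the left-hand side lacks: O1-C10 and C9-O7. No link between two atoms is gone. O1-C2 drops to a single bond, C3-C9 drops to a single bond, C10-O7 drops to a single bond, and C2-C3 rises to a double bond. The changed group is bonded to C2 on both sides, an atom whose bonds change; C9 and C10 lie further off.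

Structures are not part of the comparison: reactants and products are those of B3LYP-D3(BJ)/def2-SVP, and so are the harmonic frequencies; right-hand side less left-hand side, taken between the separate, relaxed molecules of the two sides: that is either member's reaction energy; the four reaction energies are computed at B3LYP-D3(BJ)/def2-SVP for the gas phase; a difference of 1.0 kcal/mol or less is too close to call; above that, the lower reaction energy is the more negative or less positive one; each free energy is that of ideal gases at 1 atm and 298.15 K; both reactions join two molecules into one; the entropy lost with the free motion of two molecules enters only the free energy, with a plus sign. In electronic energy, -18.1 kcal/mol is computed as the reaction energy of the chloro member, -32.1 kcal/mol as that of the methyl member, so that the methyl member lies 14.0 kcal/mol lower. For the reaction energy in free energy the calculation returns 1.2 kcal/mol for the chloro member and -11.7 kcal/mol for the methyl member; the two differ by 12.9 kcal/mol, with the methyl member the lower. The methyl member's reaction energy less the chloro member's equals the energy of an exchange on paper, in which the methyl member's reaction runs forwards and the chloro member's backwards. As the kind of energy changes, the chloro member's reaction energy shifts by +19.3 kcal/mol, the methyl member's by +20.4 kcal/mol; that takes the difference from -14.0 kcal/mol to -12.9 kcal/mol: a change of 1.1 kcal/mol. From 468 reactions of this class 824 pairs were formed and counted: the median sizes are 19.7 kcal/mol for the shift of a reaction energy and 0.4 kcal/mol for the change of a difference; in eight pairs out of ten the change stays at 0.8 kcal/mol or less; a lower member is named in electronic energy in 551 pairs; in free energy that member stays lower in 498, gives way in 3, and the call is too close in 50; that count includes this pair. For a pair of the class that was not counted, take the difference in free energy to be its value in electronic energy: within 0.8 kcal/mol of that value eight times out of ten; in 498 of the 551 ranked pairs the lower member stays the same; for a single reaction energy the median shift is 19.7 kcal/mol, two times the difference's 0.4 kcal/mol or more; the counts compare one setting with the other and give no verdict on the harmonic treatment. For this pair the rule is off by 1.1 kcal/mol, a miss outside the 0.8 kcal/mol that covers eight pairs in ten; in electronic energy as in free energy, the lower reaction energy belongs to the methyl member.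

How often such an estimate holds was counted on some computed cases of the class; for further cases it may hold less often.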